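`CCOC(=O)[C:3]1=[C:2](c2ccccc2)[O:1][C:7](=[O:5])[C:6]1=[O:8]>>CCOC(=O)[C:3]([C:2](c1ccccc1)=[O:1])=[C:6]=[O:8].[C-:7]#[O+:5]`

`O=C(C(F)(F)F)[C:3]1=[C:2](c2ccccc2)[O:1][C:7](=[O:5])[C:6]1=[O:8]>>[O+:5]#[C-:7].O=C(C(F)(F)F)[C:3]([C:2](c1ccccc1)=[O:1])=[C:6]=[O:8]`

The two reactions drawn here belong to one class: read from left to right, each is a loss of carbon monoxide from a furan-2,3-dione to an alpha-oxoketene.

One group differs between the two structures: C3 carries an ethoxycarbonyl group in the ethoxycarbonyl member and a trifluoroacetyl group in the trifluoroacetyl member. Everything else in the drawings is identical, and the bond changes are the same in both.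

Each reactant is a five-membered ring with one oxygen and four carbons. Going round it: O1 is bonded to C2 and C7, C2 carries the phenyl group and has a double bond to C3, C3 is bonded to C6, C6 is a ketone carbon bearing O8, and C7 is a carbonyl carbon bearing O5, which closes the ring back to O1.

O1-C7 and C7-C6 break, and both are ring bonds on C7. Between atoms that started apart, nothing new forms. Among the ring bonds that stay, O1-C2 rises to a double bond, C3-C2 drops to a single bond and C6-C3 rises to a double bond; outside the ring, C7-O5 rises to a triple bond.

The changed group sits on C3, which is an end of neither breaking bond. C3 is an end of C3-C2 and C6-C3, and it stands next to C6, an end of the breaking C7-C6.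

C7 and O5 leave as carbon monoxide. The other product of each member is an open-chain alpha-oxoketene: C6 is the ketene carbon, double-bonded to C3 and O8, C2 is a ketone carbon bearing O1 and the phenyl group, and C3 holds the varied group.

All barriers here are electronic energies in the gas phase; both levels are asked on one set of geometries, optimised at B3LYP-D3(BJ)/def2-SVP; a barrier means, for both members, the height above the reactant at its lowest located minimum; gaps of 1.0 kcal/mol or less are left uncalled.

At B3LYP-D3(BJ)/def2-SVP one finds a barrier of 31.2 kcal/mol for the ethoxycarbonyl member and of 30.4 kcal/mol for the trifluoroacetyl member; at 0.8 kcal/mol apart the two are too close to call.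

The ethoxycarbonyl member's barrier stands at 26.8 kcal/mol and the trifluoroacetyl member's at 25.4 kcal/mol at B3LYP-D3(BJ)/def2-TZVP; between the two lies a gap of 1.4 kcal/mol, the trifluoroacetyl member being the lower.

The change from B3LYP-D3(BJ)/def2-SVP to B3LYP-D3(BJ)/def2-TZVP moves the ethoxycarbonyl member's barrier by -4.4 kcal/mol and the trifluoroacetyl member's by -5.0 kcal/mol; the gap between the two, counted as the trifluoroacetyl member's barrier less the ethoxycarbonyl member's, changes from -0.8 kcal/mol to -1.4 kcal/mol, by 0.6 kcal/mol.

With 345 pairs of 238 reactions of this class counted, a barrier's move has a median size of 3.4 kcal/mol, a gap's move one of 0.2 kcal/mol, and eight of ten gaps move by no more than 0.7 kcal/mol; of the 196 pairs whose gap is called at B3LYP-D3(BJ)/def2-SVP, the order is kept at B3LYP-D3(BJ)/def2-TZVP by 179, turned round by none and too close to call for 17; the count holds this pair too.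

Where a further pair of the class comes in, what the gap is at B3LYP-D3(BJ)/def2-SVP serves as the estimate at B3LYP-D3(BJ)/def2-TZVP, and 0.7 kcal/mol is what eight of ten keep within; a barrier by itself moves by 3.4 kcal/mol in the median, at least twice as far as a gap (0.2 kcal/mol); these numbers are on the change of level alone, not on how true either level is.

This pair's gap moves by 0.6 kcal/mol, within the 0.7 kcal/mol that eight of ten keep; at B3LYP-D3(BJ)/def2-SVP the two are too close to call; at B3LYP-D3(BJ)/def2-TZVP the trifluoroacetyl member has the lower barrier.

How often such an estimate holds was counted on some computed cases of the class; for further cases it may hold less often.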